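The bonds to be made and broken stand in `C=[CH:2][C@@H:6](N)/[C:1](C)=[NH+:8]\[CH2-:5]>>C=[CH:2][CH2:5][NH:8]/[C:1](C)=[CH:6]/N`: C5-C2 forms and C6-C2 breaks. This step is classed by the bonds that change in it: a carbon-carbon bond forms, a carbon-carbon bond breaks, a carbon-carbon single bond becomes a double bond and a carbon-nitrogen double bond becomes a single bond; the other members are steps that start from one molecule, taken from a public data set and computed anew, that share this pattern. Membership goes by the changing bonds and by which of them share an atom, not by what else the molecule bears; the largest member has 9 non-hydrogen atoms.

What is the reactant? It is an open chain with no ring, and it carries opposite formal charges on two neighbouring atoms: N8 is positive and C5, a methylene carbon, is negative. The labelled atoms run in one line, C5, N8, C1, C6, C2, with the new bond joining the two ends of that line.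

What sits at the reacting atoms? N8 bears one hydrogen and is double-bonded to C1. C1 also bears a methyl group. C6 is a stereocentre that bears a hydrogen and an amino group. C2 is the inner carbon of a vinyl group.

Where does the vinyl group end up? It passes from C6 over to C5.

What is new in the product? It is a neutral open chain in which C1-C6 rises to a double bond, and C6 is no longer a stereocentre. N8 now has single bonds to C1 and C5.

On geometries from B3LYP-D3(BJ)/def2-SVP throughout: electronic energies in the gas phase, with barriers from the minimum at the reactant end of the path. At M06-2X/def2-TZVP this step's barrier is 21.6 kcal/mol, at ωB97M-V/def2-TZVP 21.1 kcal/mol: a move by -0.5 kcal/mol. That move has a median of -1.1 kcal/mol in its class (38 steps computed alike) and runs from -2.1 kcal/mol to -0.3 kcal/mol in eight of ten: this step lies inside that span. Take the barrier at M06-2X/def2-TZVP of a next step computed alike and add the median of its class; the barrier at ωB97M-V/def2-TZVP should lie within 1.0 kcal/mol of that: the sum lay that near in eight of ten or more of the steps counted. If nothing is added, this step's barrier at M06-2X/def2-TZVP is 0.5 kcal/mol off the one at ωB97M-V/def2-TZVP; with the median added the sum reads 20.5 kcal/mol and misses by 0.6 kcal/mol: within the allowance; here the barrier at M06-2X/def2-TZVP taken as it is lies nearer than the sum. The 38 steps counted include this step.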